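`CC(=O)[N:2]=[S@:5](C(F)F)[CH2:6][C:4](C)=[CH2:8]`

Notes to self, written so that I can reread this cold. Start with what sits where. On the sulfur S5 there are three groups: a difluoromethyl group, the nitrogen N2, and the methylene carbon C6 of an allyl chain. N2 carries an acetyl group. C6 is bonded to C4, C4 bears a methyl group, and C4 is doubly bonded to the terminal methylene carbon C8.

The step as drawn: `CC(=O)[N:2]=[S@:5](C(F)F)[CH2:6][C:4](C)=[CH2:8]>>CC(=O)[N:2]([CH2:8][C:4](C)=[CH2:6])[S:5]C(F)F`.

As drawn, from left to right, this step is a [2,3] rearrangement of an allyl sulfilimine to an N-allyl sulfenamide.

Now hold the two sides against each other. C8-N2 forms and C6-S5 breaks. C8-C4 and N2-S5 each drop to a single bond and C4-C6 rises to a double bond. So the allyl chain leaves sulfur from one end and arrives on nitrogen with its other end, C8, and the methyl group stays on C4. S5 keeps its difluoromethyl group and stays attached to N2. In the product, N2 carries three groups: the acetyl group, the allyl chain and the sulfur.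

The saddle point and the minima on both sides were optimised at B3LYP-D3(BJ)/def2-SVP. Every other level here is a single point on those geometries, and there are four of them. I take them one functional after another, one basis set after another. What is open: how high is the barrier at each level, what does the reaction energy come to at each, and how far does the barrier at each single-point level stand from the number at the geometry's own level?

One convention for these notes: here the level is B3LYP-D3(BJ)/def2-SVP in the gas phase, energies are told in electronic energy and a barrier is measured from the reactant at its lowest located minimum, save where something else is named.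

Barriers come first, all five in one go. With the saddle point and the minima on both sides kept as optimised at B3LYP-D3(BJ)/def2-SVP, the barrier in electronic energy above the reactant at its lowest located minimum in the gas phase comes to 12.8 kcal/mol at B3LYP-D3(BJ)/def2-SVP, 14.9 kcal/mol at B3LYP/6-31G(d), 14.0 kcal/mol at B3LYP-D3(BJ)/6-31G(d), 18.9 kcal/mol at M06-2X/6-31G(d) and 22.1 kcal/mol at M06-2X/def2-TZVP.

Now the reaction energies, in the same order of levels. For the geometry's own level, the calculation gives a reaction energy that comes to -33.0 kcal/mol in electronic energy between the reactant and the product, each at its lowest located minimum at B3LYP-D3(BJ)/def2-SVP in the gas phase. Next in the order stands a reaction energy that comes to -29.6 kcal/mol in electronic energy between the reactant and the product, each at its lowest located minimum at B3LYP/6-31G(d)//B3LYP-D3(BJ)/def2-SVP in the gas phase. Then comes a reaction energy that comes to -30.1 kcal/mol in electronic energy between the reactant and the product, each at its lowest located minimum at B3LYP-D3(BJ)/6-31G(d)//B3LYP-D3(BJ)/def2-SVP in the gas phase. The third single point has a reaction energy that comes to -33.1 kcal/mol in electronic energy between the reactant and the product, each at its lowest located minimum at M06-2X/6-31G(d)//B3LYP-D3(BJ)/def2-SVP in the gas phase. The list closes with a reaction energy that comes to -26.7 kcal/mol in electronic energy between the reactant and the product, each at its lowest located minimum at M06-2X/def2-TZVP//B3LYP-D3(BJ)/def2-SVP in the gas phase.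

Back to the barrier, this time as shifts against the geometry's own level, again in the same order. For the first single point, in electronic energy in the gas phase, the change from B3LYP-D3(BJ)/def2-SVP to B3LYP/6-31G(d)//B3LYP-D3(BJ)/def2-SVP raises the barrier, counted from the reactant at its lowest located minimum, by 2.1 kcal/mol. For the second, in electronic energy in the gas phase, the change from B3LYP-D3(BJ)/def2-SVP to B3LYP-D3(BJ)/6-31G(d)//B3LYP-D3(BJ)/def2-SVP raises the barrier, counted from the reactant at its lowest located minimum, by 1.2 kcal/mol. For the third, in electronic energy in the gas phase, the change from B3LYP-D3(BJ)/def2-SVP to M06-2X/6-31G(d)//B3LYP-D3(BJ)/def2-SVP raises the barrier, counted from the reactant at its lowest located minimum, by 6.1 kcal/mol. For the fourth, in electronic energy in the gas phase, the change from B3LYP-D3(BJ)/def2-SVP to M06-2X/def2-TZVP//B3LYP-D3(BJ)/def2-SVP raises the barrier, counted from the reactant at its lowest located minimum, by 9.3 kcal/mol.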